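`C[C:7]#[N+:4][CH2-:8].CCO[C:6]#[CH:9]>>CCO[C:6]1=[CH:9][C:7](C)=[N:4][CH2:8]1`

`C[C:7]#[N+:4][CH2-:8].O=[N+]([O-])c1ccc([C:6]#[CH:9])cc1>>C[C:7]1=[N:4][CH2:8][C:6](c2ccc([N+](=O)[O-])cc2)=[CH:9]1`

Each of the two reactions drawn here, read from left to right, is a 1,3-dipolar cycloaddition of a nitrile ylide to an alkyne.

Same in both: the ylide. It's a three-atom chain, with a methyl group on C7, a triple bond from C7 to the positively charged N4, and the negatively charged methylene end C8 attached to N4. Also the same: each alkyne is terminal, with a hydrogen on C9 and the substituent on C6. The ethoxy member uses ethyl ethynyl ether as its alkyne, and the 4-nitrophenyl member uses an aryl alkyne.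

Bond changes, for both: C7-C9 forms and C8-C6 forms. Two bonds form, and none breaks as drawn. C9-C6 is drawn triple on the left and double on the right. The ylide's carbon-nitrogen triple bond is drawn as a double bond on the right.

The one group changed is the one on C6, and C6 is itself an atom that gains a bond, C8-C6. In the ethoxy member, an oxygen stands directly on C6 and carries the ethyl. In the 4-nitrophenyl member, a benzene ring is attached to C6 through one ring carbon, with the nitro group para to that carbon.

Each product is a neutral five-membered ring of C6, C9, C7, N4 and C8. The ring has a carbon-carbon double bond between C6 and C9, a carbon-nitrogen double bond between C7 and N4, and C8 as a methylene between N4 and C6. C7 keeps its methyl, C9 its hydrogen, and C6 its group.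

One set of geometries, from B3LYP-D3(BJ)/def2-SVP, serves both levels; at 1.0 kcal/mol or less a gap counts as too close to call; both members' barriers are counted from the separated molecules; electronic energy and the gas phase apply to every barrier here.

At M06-2X/def2-TZVP, the ethoxy member has a barrier of 8.7 kcal/mol and the 4-nitrophenyl member one of 5.2 kcal/mol: the two lie 3.5 kcal/mol apart, and the 4-nitrophenyl member has the lower barrier.

The ethoxy member comes to a barrier of 8.2 kcal/mol at ωB97M-V/def2-TZVP, the 4-nitrophenyl member to one of 5.8 kcal/mol; between the two lies a gap of 2.4 kcal/mol, the 4-nitrophenyl member being the lower.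

Going from M06-2X/def2-TZVP to ωB97M-V/def2-TZVP, the barrier of the ethoxy member moves by -0.5 kcal/mol, that of the 4-nitrophenyl member by +0.6 kcal/mol; with its sign, as the 4-nitrophenyl member's barrier less the ethoxy member's, the gap reads -3.5 kcal/mol and then -2.4 kcal/mol: a move of 1.1 kcal/mol.

Over 327 counted pairs, made of 302 reactions of this class, the median size of a barrier's move is 0.4 kcal/mol, that of a gap's move 0.2 kcal/mol; 0.3 kcal/mol or less is the move of eight gaps in ten; of the 203 pairs with a called gap at M06-2X/def2-TZVP the order is the same at ωB97M-V/def2-TZVP for 195, the other way round for none and too close to call for 8; this pair is one of those counted.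

Where a further pair of the class comes in, take the gap at M06-2X/def2-TZVP as the estimate of the gap at ωB97M-V/def2-TZVP, usually to within 0.3 kcal/mol; a single barrier is another matter: its median move, 0.4 kcal/mol, is at least twice the gap's, 0.2 kcal/mol; these numbers are on the change of level alone, not on how true either level is.

This pair's own move of the gap, 1.1 kcal/mol, lies beyond the 0.3 kcal/mol that covers eight cases of ten; the 4-nitrophenyl member has the lower barrier at M06-2X/def2-TZVP and at ωB97M-V/def2-TZVP alike: the order holds.

How often such an estimate holds was counted on some computed cases of the class; for further cases it may hold less often.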